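`COC(OC)[C:3](=[O:1])[C:6](C)=[C:9](C)[CH3:5]`

A: Start with what is drawn. C3 is the carbonyl carbon: it carries O1 and a dimethoxymethyl group, and it is joined to C6. C6 bears a methyl group and is doubly bonded to C9. C9 bears a methyl group of its own and also C5, a second methyl carbon, and H5 is one of the hydrogens on C5.

B: And the reaction?

A: As drawn, it is `COC(OC)[C:3](=[O:1])[C:6](C)=[C:9](C)[CH3:5]>>COC(OC)/[C:3]([OH:1])=[C:6](\C)[C:9](C)=[CH2:5]`.

B: Which bonds does that touch?

A: H5-O1 forms and H5-C5 breaks. In the drawing, C5-C9 rises to a double bond and C6-C3 rises to a double bond, while C9-C6 drops to a single bond and C3-O1 drops to a single bond. C5 ends up as a methylene end, and O1 as a hydroxyl group. The step drawn here, read from left to right, is a [1,5] sigmatropic shift of hydrogen from a methyl group, cis to the carbonyl group, to the oxygen of an enone or enal, giving a dienol.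

B: What would one expect from these structures alone?

A: The forecaster reasoned that H5 would pass from C5 to O1 in one continuous motion. That shift should run through a single transition state with no intermediate. The forecaster expected the barrier to be set mainly by the stretching of H5-C5. The forecaster argued that the oxygen end would lower the barrier relative to an all-carbon shift.

B: And where should the transition state lie?

A: The forecaster reasoned that the dienol would be less stable than the ketone since the carbonyl group would be gone. The step should then be endothermic, and the transition state should lie late, close to the dienol.

B: Which bond should go first?

A: The forecaster expected the break of H5-C5 to lead. H5 should be detached from C5 before H5-O1 would be substantially formed.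

B: Now the calculation. What does it rest on?

A: Here the level is B3LYP-D3(BJ)/def2-SVP in the gas phase, energies are told in electronic energy and a barrier is measured from the minimum at the reactant end of the path, save where something else is named. Alongside that, by bond order is meant the Wiberg bond order in the IAO basis. The blind forecast that the path would run in one stage holds: along the path the bonds change in one stage.

B: Where does H5 stand between C5 and O1 on the way up?

A: The point at 26% of the stretch of the path in which the bonds change has an electronic energy at B3LYP-D3(BJ)/def2-SVP in the gas phase of 17.6 kcal/mol above the minimum at the reactant end of the path, with 1.54 Å for H5-O1 (bond order 0.14), 1.14 Å for H5-C5 (0.76).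

B: Where does the transition state lie?

A: The transition state comes at 44% of the stretch of the path in which the bonds change. As for its character, the blind forecast that the transition state would be late does not hold: judged by how far the bond changes have come at the transition state, 54% on average (under 40% early, over 60% late), the transition state is central; the per cent of the stretch says where it lies on the way, which is another measure.

B: How high is it?

A: The calculation gives a barrier that comes to 30.0 kcal/mol in electronic energy above the minimum at the reactant end of the path at ωB97M-V/def2-TZVP//B3LYP-D3(BJ)/def2-SVP in the gas phase. The path's own figure is a barrier that comes to 26.5 kcal/mol in electronic energy above the minimum at the reactant end of the path at B3LYP-D3(BJ)/def2-SVP in the gas phase. Concerning the height, the blind forecast of 33.0 kcal/mol for the barrier in electronic energy above the minimum at the reactant end of the path at B3LYP-D3(BJ)/def2-SVP in the gas phase came out 6.5 kcal/mol too high.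

B: Do H5-C5 and H5-O1 change together or one after the other?

A: H5-C5 and H5-O1 are about equally far along at the transition state. H5-C5 has made half of its change by 41% of the stretch of the path in which the bonds change, and H5-O1 has made half of its change by 43% of that stretch. For the sequence, the blind forecast that H5-C5 would change before H5-O1 along the path stays open: the calculation does not settle it.

B: And at C5 and O1, further along?

A: The point at 75% of the stretch of the path in which the bonds change has an electronic energy at B3LYP-D3(BJ)/def2-SVP in the gas phase of 17.9 kcal/mol above the minimum at the reactant end of the path, with 0.99 Å for H5-O1 (bond order 0.72), 1.73 Å for H5-C5 (0.11). The point at 75% of that stretch is not the path's end: its energy stands 7.1 kcal/mol above the minimum at the product end of the path. The step closes with a 10.8 kcal/mol reaction energy in electronic energy between the minima at the two ends of the path at B3LYP-D3(BJ)/def2-SVP in the gas phase.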